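`CC[C:2](=[O:1])/[CH:8]=[C:6](/C)[O:9][C:3](C)=O`

We start with the bonds that have to be made and broken: O1-C3 forms and O9-C3 breaks, so C3, with its methyl group and its carbonyl oxygen, passes from O9 to O1. We write the step as `CC[C:2](=[O:1])/[CH:8]=[C:6](/C)[O:9][C:3](C)=O>>CC/[C:2]([O:1][C:3](C)=O)=[CH:8]/[C:6](C)=[O:9]`. The chain between the two oxygens changes its bonds in the same step: C2-C8 rises to a double bond, C6-O9 rises to a double bond, O1-C2 drops to a single bond, and C8-C6 drops to a single bond. The ethyl group stays on C2 and the methyl group stays on C6.

We take the saddle point and the minima on both sides as optimised at B3LYP-D3(BJ)/def2-SVP in the gas phase, and every other level we bring in is a single point on those geometries. That leaves us with plain questions. How high is the barrier for this passage of C3? What does each other level give for the same saddle point? What reaction energy stands beside each barrier? And how far does each other level lie from the level of the geometry?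

Barriers are counted from the reactant at its lowest located minimum; unless something else is named they are given in electronic energy, in the gas phase, at B3LYP-D3(BJ)/def2-SVP. The calculation gives a 13.0 kcal/mol barrier in electronic energy above the reactant at its lowest located minimum at B3LYP-D3(BJ)/def2-SVP in the gas phase. We change the basis set alone and write down a 12.6 kcal/mol barrier in electronic energy above the reactant at its lowest located minimum at B3LYP-D3(BJ)/def2-TZVP//B3LYP-D3(BJ)/def2-SVP in the gas phase. Next on the board stands a 16.8 kcal/mol barrier in electronic energy above the reactant at its lowest located minimum at M06-2X/6-311+G(d,p)//B3LYP-D3(BJ)/def2-SVP in the gas phase. With the basis set changed once again, we have a 17.1 kcal/mol barrier in electronic energy above the reactant at its lowest located minimum at M06-2X/def2-TZVP//B3LYP-D3(BJ)/def2-SVP in the gas phase. The last level on our list carries a 15.0 kcal/mol barrier in electronic energy above the reactant at its lowest located minimum at ωB97X-D/6-311+G(d,p)//B3LYP-D3(BJ)/def2-SVP in the gas phase.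

Now the reaction energies, in the same order. We begin with a reaction energy in electronic energy between the separate, relaxed molecules of the two sides at B3LYP-D3(BJ)/def2-SVP in the gas phase that comes to 0.6 kcal/mol. The second entry is a reaction energy in electronic energy between the separate, relaxed molecules of the two sides at B3LYP-D3(BJ)/def2-TZVP//B3LYP-D3(BJ)/def2-SVP in the gas phase that comes to 0.3 kcal/mol. Then we write a reaction energy in electronic energy between the separate, relaxed molecules of the two sides at M06-2X/6-311+G(d,p)//B3LYP-D3(BJ)/def2-SVP in the gas phase that comes to 0.3 kcal/mol. The fourth entry is a reaction energy in electronic energy between the separate, relaxed molecules of the two sides at M06-2X/def2-TZVP//B3LYP-D3(BJ)/def2-SVP in the gas phase that comes to 0.5 kcal/mol. The list closes with a reaction energy in electronic energy between the separate, relaxed molecules of the two sides at ωB97X-D/6-311+G(d,p)//B3LYP-D3(BJ)/def2-SVP in the gas phase that comes to 0.3 kcal/mol.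

We return to the barrier and set each level against the level of the geometry. For the change of basis set alone, going from B3LYP-D3(BJ)/def2-SVP to B3LYP-D3(BJ)/def2-TZVP//B3LYP-D3(BJ)/def2-SVP, in electronic energy in the gas phase, moves the barrier, counted from the reactant at its lowest located minimum, by 0.4 kcal/mol, which counts as about the same. Turning to the next level on our list, going from B3LYP-D3(BJ)/def2-SVP to M06-2X/6-311+G(d,p)//B3LYP-D3(BJ)/def2-SVP, in electronic energy in the gas phase, raises the barrier, counted from the reactant at its lowest located minimum, by 3.8 kcal/mol. Then, with its basis set changed, going from B3LYP-D3(BJ)/def2-SVP to M06-2X/def2-TZVP//B3LYP-D3(BJ)/def2-SVP, in electronic energy in the gas phase, raises the barrier, counted from the reactant at its lowest located minimum, by 4.1 kcal/mol. Finally, going from B3LYP-D3(BJ)/def2-SVP to ωB97X-D/6-311+G(d,p)//B3LYP-D3(BJ)/def2-SVP, in electronic energy in the gas phase, raises the barrier, counted from the reactant at its lowest located minimum, by 2.0 kcal/mol.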